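`[CH:4]#[N+:6][NH-:2].C[C:1](C1OCCO1)=[CH2:7]`

How do these two molecules join into one ring, and how high is the climb on the way there?

Let us take it patiently, starting from the two bonds that have to be made, C4-C1 and N2-C7, in the reaction as drawn: `[CH:4]#[N+:6][NH-:2].C[C:1](C1OCCO1)=[CH2:7]>>C[C@:1]1(C2OCCO2)[CH:4]=[N:6][NH:2][CH2:7]1`. No drawn bond is cut through entirely: each pair of atoms bonded on the left stays bonded on the right. As drawn, from left to right, this step is a 1,3-dipolar cycloaddition of a nitrile imine to an alkene.

Now read the left partner atom by atom. C4 carries one hydrogen and a triple bond to N6. N6 bears a formal positive charge, and N2, which holds the other hydrogen, bears a formal negative charge. In the right partner, C1 carries a methyl group and a five-membered ring with two oxygens, and C1 is double-bonded to C7, a methylene end.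

Then read the right side of the arrow. C4 is joined to C1 and C7 to N2, so a ring closes through C1, C4, N6, N2 and C7, five atoms in all. C1-C7 drops to a single bond. C4-N6 is drawn as a triple bond on the left and as a double bond on the right. The formal charges on N6 and N2 are absent from the product as drawn. C4 and N2 each keep their hydrogen, and the ring with the two oxygens stays on C1.

So the structures tell us what must change. They leave open where the transition state stands on the path, how high it is, and what C4-C1 and N2-C7 look like along the way.

Two conventions for the numbers: unless something else is named, an energy here is an electronic energy at B3LYP-D3(BJ)/def2-SVP in the gas phase and a barrier is counted from the complex of the two partners. By bond order is meant the Wiberg bond order in the IAO basis.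

The path runs in one stage. Where does the transition state lie? The transition state is reached at 35% of the stretch of the path in which the bonds change. How far along are the two forming bonds at that point? At the transition state the two forming bonds stand, on average, at 24% of their change in bond order; under 40% counts as early and over 60% as late, so it is early; the per cent of the stretch measures something else, the place on the way.

How high is that transition state? The climb comes out in the calculation as a barrier of 13.5 kcal/mol at B3LYP-D3(BJ)/def2-SVP in the gas phase, in electronic energy, above the complex of the two partners. Beside it stands a barrier of 13.8 kcal/mol at ωB97M-V/def2-TZVP//B3LYP-D3(BJ)/def2-SVP in the gas phase, in electronic energy, above the complex of the two partners.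

Now look at the pair C4-C1 and N2-C7: 49% into the stretch of the path in which the bonds change, the electronic energy at B3LYP-D3(BJ)/def2-SVP in the gas phase stands at 10.8 kcal/mol above the complex of the two partners; C4-C1 is 2.14 Å long (bond order 0.43), N2-C7 is 2.27 Å long (0.42). Staying with C4-C1 and N2-C7, 96% into that stretch the energy stands at -37.5 kcal/mol; C4-C1 is 1.61 Å long (bond order 0.92), N2-C7 is 1.71 Å long (0.90).

At 96% of that stretch the path is not yet at its end: the energy there lies 17.0 kcal/mol above the minimum at the product end of the path. The calculation gives a -54.5 kcal/mol reaction energy at B3LYP-D3(BJ)/def2-SVP in the gas phase, in electronic energy, between the minima at the two ends of the path.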